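`C1CC1/[N:3]=[CH:4]/[CH:1]=[N+:9]=[N-:2]`

N3-N2 is the one bond that has to be made, and no bond has to be broken outright in `C1CC1/[N:3]=[CH:4]/[CH:1]=[N+:9]=[N-:2]>>C1CC1[n:3]1[n:2][n:9][cH:1][cH:4]1`. As drawn, from left to right, this step is a ring closure of an alpha-diazoimine to a 1,2,3-triazole. That drawing leaves the path open, so it pays to read it slowly. The chain of the reactant runs N3, C4, C1, N9, N2, and the cyclopropyl group stands on N3. N3 carries a double bond to C4, and N9 carries double bonds to C1 and to N2. N9 bears a formal positive charge, N2 a formal negative one. N3 and N2 are the two ends of this chain, so a bond between them closes a ring. The ring drawn in the product, `c1cn(C2CC2)nn1`, has five atoms, and that structure shows a formal charge on none of its atoms.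

A sceptic stops here and asks what the drawing leaves unsaid. Is the one new bond the whole story? It is one of four bonds that change, and to speak of those a convention has to be named: charges are IAO charges and bond orders are Wiberg bond orders in the IAO basis. By the computed orders, three further bonds change: the order of C4-C1 goes up, and the orders of N3-C4 and N9-N2 go down.

What has to be known next? Three things: how high does the path climb, where in the stretch in which the bonds change does the transition state lie, and does anything stand between the chain and the ring on the way? Each of these needs a number or a finding from the calculation. For the energies, what follows is electronic energy at B3LYP-D3(BJ)/def2-SVP in the gas phase wherever nothing else is named, with each barrier counted from the minimum at the reactant end of the path.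

The thing to watch along the way is the gap between N3 and N2, the two atoms that the new bond has to join. What distance separates the two chain ends, what bond order lies between them, and what energy goes with that geometry? At 1% of the stretch of the path in which the bonds change the electronic energy at B3LYP-D3(BJ)/def2-SVP in the gas phase is 6.3 kcal/mol above the minimum at the reactant end of the path, with N3-N2 at 2.62 Å (bond order 0.13).

Next comes the transition state, and a careful reader wants its place before its height. Where does it lie? The transition state comes at 35% of the stretch of the path in which the bonds change. Is that nearer the reactant end or the product end, going by the bonds? Judged by how far the bond changes have come, the transition state is early. And how high is it? The calculation puts the top at an 8.3 kcal/mol barrier in electronic energy above the minimum at the reactant end of the path at B3LYP-D3(BJ)/def2-SVP in the gas phase. Beside it, the same step has a 10.2 kcal/mol barrier in electronic energy above the minimum at the reactant end of the path at ωB97M-V/def2-TZVP//B3LYP-D3(BJ)/def2-SVP in the gas phase.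

Does the path hold any further stage, some intermediate between chain and ring with a barrier of its own? The path has a single stage.

That leaves the new bond itself. Look again at the gap between N3 and N2 at a second point of the stretch, and set its length and its order beside those already seen. At 50% of the stretch of the path in which the bonds change the electronic energy at B3LYP-D3(BJ)/def2-SVP in the gas phase is 7.7 kcal/mol above the minimum at the reactant end of the path, with N3-N2 at 2.04 Å (bond order 0.50). The point at 50% of that stretch is not the path's end: its energy stands 26.9 kcal/mol above the minimum at the product end of the path. The step has a -19.2 kcal/mol reaction energy in electronic energy between the minima at the two ends of the path at B3LYP-D3(BJ)/def2-SVP in the gas phase.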